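`[Pd:5]<-1([c:4]2c(-c3c4c(cccc4)[nH]c3)nc(nc2)N[C@@H]2CCCNC2)([Br:1])(<-[P:3](C)(C)C)<-[CH:2](C(=O)OC)=[CH2:6]1`

Next to the palladium sit a pyrimidine ring, held through its carbon C4, and a methyl acrylate, held side-on through C2 and C6. Here is the step:

`[Pd:5]<-1([c:4]2c(-c3c4c(cccc4)[nH]c3)nc(nc2)N[C@@H]2CCCNC2)([Br:1])(<-[P:3](C)(C)C)<-[CH:2](C(=O)OC)=[CH2:6]1>>[Pd:5]<-1(<-[P:3](C)(C)C)([Br:1])[C@@H:2](C(=O)OC)[CH2:6][c:4]21cnc(nc2-c1c2ccccc2[nH]c1)N[C@@H]1CCCNC1`

The origin of both energies and geometries is OrbMol v2, which is a neural network potential. The pyrimidine carries an indole on the carbon beside C4, and further round the ring an amino group leads to a piperidine. In the starting complex Pd5 carries trimethylphosphine and bromide. The indole and the piperidine each keep their hydrogen on nitrogen, and neither group is bonded to Pd5 in the drawing. The ester sits on C2, and C6 is the end methylene of the alkene. In kind, the step is an insertion of an alkene into a bond between palladium and an aryl carbon. In the drawing C4-C6 forms while Pd5-C6 breaks, C2-C6 drops from a double to a single bond and Pd5-C4 loosens. C2 ends as a carbon bearing hydrogen, the ester, C6 and Pd5, a new stereocentre in the drawing, while the stereocentre on the piperidine stays untouched.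

The drawing leaves some things open. Which groups lie opposite each other on Pd5? On Pd5, C4 lies opposite Br1 at the start and C2 opposite P3 at the end, and no rearranged form was calculated. How does the alkene lie before it inserts? At the start the alkene already lies near the plane of the other ligands, and the cost of turning it from an upright form is not counted. Does C4 keep any hold on Pd5 once the new bond to C6 is made? At the end C4 still fills a site on Pd5, and the drawing gives this looser hold as an arrow.

How far has each bond travelled at the saddle point? Start with the atoms that move. C4-C6 is 2.78 Å in the first minimum, 2.03 Å in the transition state and 1.53 Å in the second minimum. Pd5-C4 is 2.02 Å in the first minimum and 2.07 Å at the transition state. At the saddle point Pd5-C6 is 2.42 Å; it is 2.38 Å in the first minimum and 2.66 Å in the second minimum. Then take the alkene carbons. In the first minimum C2-C6 is 1.35 Å, at the saddle point 1.41 Å, in the second minimum 1.52 Å. Pd5-C2 runs from 2.16 Å in the transition state to 2.07 Å in the second minimum. The phosphine and the bromide come next. At the transition state Pd5-P3 measures 2.29 Å; it is 2.27 Å in the first minimum and 2.37 Å in the second minimum. At the saddle point Pd5-Br1 is 2.48 Å; it is 2.53 Å in the first minimum and 2.44 Å in the second minimum. The angle P3-Pd5-Br1 is 87° in the first minimum, 88° at the saddle point and 88° in the second minimum.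

OrbMol v2 approximates ωB97M-V/def2-TZVPD, and a small network taught at this level on like steps corrected the electronic energies. Now for the energies. Barriers count from the starting minimum, as gas-phase electronic energy. The insertion takes a climb of 8.7 kcal/mol to the saddle point. The path was traced from a single starting conformer. The second minimum sits 12.1 kcal/mol below the first.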